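`[CH:2]#[N+:1][O-:8].CC(=O)O[CH:9]=[C:5](C)C`

What can be read off the drawings comes first. Both reactions join `[CH:2]#[N+:1][O-:8]` to an alkene that bears two methyl groups on C5. The partners differ at C9 alone: `CC(=O)O[CH:9]=[C:5](C)C` carries the acetoxy group there, attached through its oxygen, and `C[C:5](C)=[CH:9]C=O` carries the formyl group, attached through its carbon. C9 is itself a reacting atom. O8-C9 forms at that end of the alkene, C2-C5 forms at the other end, C5-C9 drops to a single bond, C2-N1 drops to a double bond, and a ring of five atoms closes. The varied group thus sits directly on an atom that gains a bond, while the carbon at the far end of the alkene stays the same in both partners.

A sceptic wants three things settled here. Does the exchange at C9 touch the barrier at all? Does the bond at C9 differ between the two saddle points? And what about the bond at the far carbon, one atom removed from the varied group?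

The barrier needs a stated convention: barriers are counted from the separated molecules; unless something else is named they are given in electronic energy, in the gas phase, at ωB97M-V/def2-TZVP//B3LYP-D3(BJ)/def2-SVP. With that in place, going from the formyl member to the acetoxy member raises the barrier in electronic energy above the separated molecules at ωB97M-V/def2-TZVP//B3LYP-D3(BJ)/def2-SVP in the gas phase by 1.2 kcal/mol, from 16.3 kcal/mol to 17.5 kcal/mol.

One energy gap says nothing about structure, so the saddle points have to be inspected bond by bond. How far a bond has come needs a measure, and here bond orders are Wiberg bond orders in the IAO basis, at B3LYP-D3(BJ)/def2-SVP. The bond on the varied atom is the natural place to begin. What does O8-C9 do, and what do the two new bonds do on average? The two members are about the same in the mean share of their change in bond order that the two forming bonds have made and the share of its change in bond order that O8-C9 has made, all at the transition state.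

Next comes the other new bond, C2-C5, at the carbon with the two methyl groups. How far has it come in each member? The share of its change in bond order that C2-C5 has made at the transition state of the acetoxy member, 31%, is smaller than that at the transition state of the formyl member, 37%. Which of the two new bonds has come further in the formyl member? At the transition state of the formyl member, C2-C5 is further along than O8-C9.

How evenly do the two bonds change in each member? The synchronicity at the transition state of the acetoxy member, 0.78, is larger than that at the transition state of the formyl member, 0.70. And where on the path do these saddle points stand? In the calculation, the transition state is early in both members.

That leaves the far end of the step. Where does each reaction finish? The reaction energy in electronic energy between the separate, relaxed molecules of the two sides at ωB97M-V/def2-TZVP//B3LYP-D3(BJ)/def2-SVP in the gas phase for the acetoxy member, -52.0 kcal/mol, is lower than that for the formyl member, -43.7 kcal/mol.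

And the barriers with the method of the geometries themselves? The barrier in electronic energy above the separated molecules at B3LYP-D3(BJ)/def2-SVP in the gas phase for the acetoxy member, 12.8 kcal/mol, is higher than that for the formyl member, 11.5 kcal/mol.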